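`C[S:6][O:4][C:2](C)(C)[C:8]#[C:9]c1ccc(C#N)cc1`

At the saddle point the bonds change in a ring of five atoms, S6, O4, C2, C8 and C9, all labelled in the reaction `C[S:6][O:4][C:2](C)(C)[C:8]#[C:9]c1ccc(C#N)cc1>>C[S@:6](=[O:4])[C:9](c1ccc(C#N)cc1)=[C:8]=[C:2](C)C`. On the left, S6 carries a methyl group and is bonded to O4. O4 is bonded to C2, which carries two methyl groups and C8. C8 is joined by a triple bond to C9, and C9 bears the aromatic ring with its cyano group. Comparing the two sides, C9-S6 forms and C2-O4 breaks. O4-S6 rises to a double bond and C8-C2 rises to a double bond, while C9-C8, drawn triple on the left, is drawn double on the right. The step drawn here, read from left to right, is a [2,3]-sigmatropic rearrangement of a propargylic sulfenate to an allenyl sulfoxide.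

The saddle point and the minima on both sides were optimised at B3LYP-D3(BJ)/def2-SVP, and every other level here is a single point on those geometries. How high is the barrier at each level? What does each change of level do to it? And where does the product stand relative to the reactant? For the energies that come next, unless the sentence names something else, read every energy as electronic energy at B3LYP-D3(BJ)/def2-SVP in the gas phase and every barrier as measured from the reactant at its lowest located minimum.

The levels are taken one functional after another, and within a functional one basis set after another. The series opens with the functional of the geometry: going from B3LYP-D3(BJ)/def2-SVP to B3LYP-D3(BJ)/def2-TZVP//B3LYP-D3(BJ)/def2-SVP, in electronic energy in the gas phase, lowers the barrier, counted from the reactant at its lowest located minimum, by 4.9 kcal/mol. Two levels sharing another functional come next. For the first of these, going from B3LYP-D3(BJ)/def2-SVP to ωB97X-D/6-311+G(d,p)//B3LYP-D3(BJ)/def2-SVP, in electronic energy in the gas phase, raises the barrier, counted from the reactant at its lowest located minimum, by 5.2 kcal/mol. For the second, going from B3LYP-D3(BJ)/def2-SVP to ωB97X-D/def2-TZVP//B3LYP-D3(BJ)/def2-SVP, in electronic energy in the gas phase, raises the barrier, counted from the reactant at its lowest located minimum, by 2.3 kcal/mol. A third functional enters on the basis set just used: going from B3LYP-D3(BJ)/def2-SVP to ωB97M-V/def2-TZVP//B3LYP-D3(BJ)/def2-SVP, in electronic energy in the gas phase, raises the barrier, counted from the reactant at its lowest located minimum, by 2.9 kcal/mol. The final entry brings a fourth functional and a fourth basis set: going from B3LYP-D3(BJ)/def2-SVP to M06-2X/6-31G(d)//B3LYP-D3(BJ)/def2-SVP, in electronic energy in the gas phase, raises the barrier, counted from the reactant at its lowest located minimum, by 8.3 kcal/mol.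

The barriers themselves stand in the same order. The step starts from an 18.3 kcal/mol barrier in electronic energy above the reactant at its lowest located minimum at B3LYP-D3(BJ)/def2-SVP in the gas phase. Next in the series comes a 13.4 kcal/mol barrier in electronic energy above the reactant at its lowest located minimum at B3LYP-D3(BJ)/def2-TZVP//B3LYP-D3(BJ)/def2-SVP in the gas phase. The calculation then gives a 23.5 kcal/mol barrier in electronic energy above the reactant at its lowest located minimum at ωB97X-D/6-311+G(d,p)//B3LYP-D3(BJ)/def2-SVP in the gas phase. The entry after that is a 20.6 kcal/mol barrier in electronic energy above the reactant at its lowest located minimum at ωB97X-D/def2-TZVP//B3LYP-D3(BJ)/def2-SVP in the gas phase. Then stands a 21.2 kcal/mol barrier in electronic energy above the reactant at its lowest located minimum at ωB97M-V/def2-TZVP//B3LYP-D3(BJ)/def2-SVP in the gas phase. The series ends with a 26.6 kcal/mol barrier in electronic energy above the reactant at its lowest located minimum at M06-2X/6-31G(d)//B3LYP-D3(BJ)/def2-SVP in the gas phase.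

Now the reaction energies, in that order again. Between the two minima the calculation places a reaction energy of 7.1 kcal/mol in electronic energy between the reactant and the product, each at its lowest located minimum at B3LYP-D3(BJ)/def2-SVP in the gas phase. The second entry is a reaction energy of -5.6 kcal/mol in electronic energy between the reactant and the product, each at its lowest located minimum at B3LYP-D3(BJ)/def2-TZVP//B3LYP-D3(BJ)/def2-SVP in the gas phase. The third is a reaction energy of 5.8 kcal/mol in electronic energy between the reactant and the product, each at its lowest located minimum at ωB97X-D/6-311+G(d,p)//B3LYP-D3(BJ)/def2-SVP in the gas phase. The fourth is a reaction energy of -3.5 kcal/mol in electronic energy between the reactant and the product, each at its lowest located minimum at ωB97X-D/def2-TZVP//B3LYP-D3(BJ)/def2-SVP in the gas phase. The fifth is a reaction energy of -0.7 kcal/mol in electronic energy between the reactant and the product, each at its lowest located minimum at ωB97M-V/def2-TZVP//B3LYP-D3(BJ)/def2-SVP in the gas phase. The sixth is a reaction energy of 11.7 kcal/mol in electronic energy between the reactant and the product, each at its lowest located minimum at M06-2X/6-31G(d)//B3LYP-D3(BJ)/def2-SVP in the gas phase.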